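`C[c:6]1[n:3][n:8](-c2ccccc2)[c:1](=O)[o:5]1`

Which bonds have to be made and which broken here? Look at C6-O5 and N8-C1 in the reaction as drawn: `C[c:6]1[n:3][n:8](-c2ccccc2)[c:1](=O)[o:5]1>>C[C:6]#[N+:3][N-:8]c1ccccc1.O=[C:1]=[O:5]`. As drawn, from left to right, this step is a loss of carbon dioxide from a 1,3,4-oxadiazol-2(3H)-one to a nitrile imine.

You can answer from the labels: both of those bonds break, and no new bond forms. Now take the reactant, a five-membered ring of C6, N3, N8, C1 and O5. What sits on those atoms? C6 bears a methyl group, N8 bears a phenyl group, and C1 bears a carbonyl oxygen outside the ring, while N3 and O5 carry no substituent. Where does O5 end up? It leaves its partner C6 and departs with C1 and the carbonyl oxygen as carbon dioxide, in which C1-O5 is a double bond. And the other fragment? That is the nitrile imine, a chain of C6, N3 and N8 in which C6-N3 is a triple bond, N3 carries the positive formal charge and N8 carries the negative one.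

A solvent model enters by single points alone, on the geometries optimised in the gas phase; the level is B3LYP-D3(BJ)/def2-SVP throughout, and the kind of energy is electronic; as its zero a barrier has the reactant at its lowest located minimum. From the gas phase to a conductor-like polarizable continuum model of toluene this step's barrier goes from 54.3 kcal/mol to 52.1 kcal/mol; the shift with the change of medium is -2.2 kcal/mol. In the class as counted, 111 steps, the shifts centre on a median of -2.1 kcal/mol, with eight of ten inside -2.8 kcal/mol to -1.4 kcal/mol; this step, itself counted, lies within that span. Should a further step of the class come up, take 2.1 kcal/mol off the value in the gas phase, and the result estimates that step's barrier in the conductor-like model of toluene; the margin that goes with the estimate is 0.7 kcal/mol, the farthest that the span runs from its median; the margin speaks of the shift alone and leaves open whether the continuum model is right. Taking this step as the case, 54.3 kcal/mol less 2.1 kcal/mol is 52.2 kcal/mol, while the conductor-like model of toluene gives 52.1 kcal/mol, a distance of 0.1 kcal/mol, inside the margin; the barrier in the gas phase, left as it is, lies 2.2 kcal/mol from the value computed in the conductor-like model of toluene.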